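A forecaster working from the drawing alone could see the structures, the bonds that change, the level and the medium; every number of the calculation stayed hidden from it. The drawing is `C[n:9]1[n:5][n:8][c:7](-c2ccc(Cl)o2)[n:4]1>>C[N-:9][N+:4]#[C:7]c1ccc(Cl)o1.[N:5]#[N:8]`. As drawn, from left to right, this step is a loss of dinitrogen from a 2,5-disubstituted tetrazole to a nitrile imine.

The reactant `C[n:9]1[n:5][n:8][c:7](-c2ccc(Cl)o2)[n:4]1` has a five-membered ring of one carbon and four nitrogen atoms. Going round the ring, the sequence is N9, N5, N8, C7, N4, and N4 is bonded back to N9. N9 bears the methyl group. C7 bears a furan ring, and that furan ring carries a chlorine atom on the other carbon next to its oxygen. No bond forms in the drawing. C7-N8 breaks and N9-N5 breaks, and these two cuts lift N5 and N8 out of the ring as the dinitrogen `N#N`. What stays behind is the open chain `C[N-:9][N+:4]#[C:7]c1ccc(Cl)o1`. In that chain N9 carries the methyl group and a negative formal charge, N4 carries a positive formal charge, and C7 keeps the furan ring. C7 and N4 are drawn joined by a triple bond there. Three questions arise: how high the barrier stands, how long the two breaking bonds are at the transition state, and where on the path that state lies.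

The forecaster reasoned that the barrier would be paid for by the loss of the ring's stabilization and by the stretching of two strong bonds. It expected only partial repayment from the nitrogen molecule and from the emerging triple bond between C7 and N4. The forecaster thought that strong heating would be needed for such a loss of nitrogen, and that the conjugated furan ring on C7 should trim the barrier somewhat. The forecaster reasoned that C7-N8 should be easier to advance because the carbon end would gain triple-bond character early. It expected C7-N8 to be the longer bond at the transition state, and N9-N5 should stay somewhat shorter. The forecaster judged that both bonds would have stretched by comparable amounts, and that this would place the transition state in the middle of the path.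

The calculated path comes next. The path runs in one stage. Ring opening takes the molecule from a C7-N8 distance of 1.36 Å at the reactant end of the path to a C7-N8 distance of 1.80 Å at the transition state. The forecast of 2.05 Å for C7-N8 is 0.25 Å longer than the calculated value. The other breaking bond runs from an N9-N5 distance of 1.33 Å at the reactant end of the path to an N9-N5 distance of 2.09 Å at the transition state. The forecast of 1.85 Å for N9-N5 is 0.24 Å shorter than the calculated value.

How far have the bonds come at that point? Charges are IAO charges and bond orders are Wiberg bond orders in the IAO basis, at B3LYP-D3(BJ)/def2-SVP. For the two bonds on their way out, the bond order of N9-N5 at the transition state, 0.37, is smaller than that of C7-N8, 0.54. Along the path as a whole, C7-N8 has made 60% of its change in bond order at the transition state, and N9-N5 has made 72% of its change in bond order. The two breaking bonds have made 66% of their change in bond order on average. The blind forecast that the transition state would be central does not hold: the transition state is late.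

Within the chain and the departing pair, the calculation shows a C7-N4 bond order of 1.80 at the transition state, an N5-N8 bond order of 2.48 and an N4-N9 bond order of 1.44. The atoms carry charges as well. N9, the atom drawn with the negative formal charge in the product, goes from 0.15 e on N9 at the reactant end of the path to -0.15 e on N9 at the transition state. At the ring carbon the values run from 0.16 e on C7 at the reactant end of the path to 0.08 e on C7 at the transition state. The departing pair has -0.22 e on N8 at the reactant end of the path and then -0.07 e on N8 at the transition state. Its partner atom has -0.10 e on N5 at the reactant end of the path and then -0.06 e on N5 at the transition state.

That leaves the energy. What follows is electronic energy at ωB97M-V/def2-TZVP on geometries from B3LYP-D3(BJ)/def2-SVP in the gas phase wherever nothing else is named, with each barrier counted from the minimum at the reactant end of the path. The products as drawn come with a 23.5 kcal/mol reaction energy in electronic energy between the minima at the two ends of the path at ωB97M-V/def2-TZVP//B3LYP-D3(BJ)/def2-SVP in the gas phase. Solvent enters through continuum models. Going from the gas phase to the SMD (solvation model based on density) continuum model of toluene at B3LYP-D3(BJ)/def2-SVP, in electronic energy, raises the barrier, counted from the reactant at its lowest located minimum, by 2.7 kcal/mol. Going from the gas phase to the SMD (solvation model based on density) continuum model of acetonitrile at B3LYP-D3(BJ)/def2-SVP, in electronic energy, raises the barrier, counted from the reactant at its lowest located minimum, by 4.5 kcal/mol. How high is the barrier itself? Keeping the structures of the saddle point and of the minima on both sides as B3LYP-D3(BJ)/def2-SVP gave them, the barrier in electronic energy above the minimum at the reactant end of the path in the gas phase is 43.7 kcal/mol at B3LYP-D3(BJ)/def2-SVP, 50.3 kcal/mol at M06-2X/6-311+G(d,p), 52.5 kcal/mol at PBE0-D3(BJ)/def2-SVP, 55.1 kcal/mol at ωB97X-D/def2-SVP and 51.4 kcal/mol at ωB97M-V/def2-TZVP. The blind forecast of 38.0 kcal/mol for the barrier in electronic energy above the minimum at the reactant end of the path at ωB97M-V/def2-TZVP//B3LYP-D3(BJ)/def2-SVP in the gas phase lies 13.4 kcal/mol under the calculated value.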